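`CC(=O)/[CH:2]=[N+:9](/C)[O-:7].C[C:8](C)=[N:6]C(F)(F)F`

The bonds to be made are C2-C8 and O7-N6, in the reaction drawn as `CC(=O)/[CH:2]=[N+:9](/C)[O-:7].C[C:8](C)=[N:6]C(F)(F)F>>CC(=O)[C@@H:2]1[N:9](C)[O:7][N:6](C(F)(F)F)[C:8]1(C)C`. The step drawn here, read from left to right, is a 1,3-dipolar cycloaddition of a nitrone to an imine. This way round is one of two ways in which these two partners could add; calculation alone does not settle which way such partners take in an experiment. The nitrone supplies a three-atom unit of C2, N9 and O7. C2 bears one hydrogen and an acetyl group and is double-bonded to N9; N9 bears a methyl group and the formal positive charge; O7 is singly bonded to N9 and bears the formal negative charge. The imine supplies a two-atom unit of C8 and N6, joined by a double bond. C8 bears two methyl groups, and N6 bears a trifluoromethyl group. Nothing is drawn as breaking: C2-N9 drops to a single bond, and C8-N6 drops to a single bond. The product is a saturated five-membered ring with the atoms C2, N9, O7, N6 and C8 in that order; it holds a chain of nitrogen, oxygen and nitrogen and carries no formal charge, and C2 is now a stereocentre, drawn with one configuration. At the saddle point the reacting atoms form a ring of five atoms. This transition state is exo, with the trifluoromethyl group on N6 pointing away from N9, and s-trans, with the oxygen of the carbonyl group on C2 on the side of its bond to C2 away from C2-N9. Electronic energies in the gas phase, barriers from the separated molecules; both levels on geometries from B3LYP-D3(BJ)/def2-SVP. From M06-2X/def2-TZVP to ωB97M-V/def2-TZVP this step's barrier goes from 30.4 kcal/mol to 27.9 kcal/mol: by -2.5 kcal/mol. In its class 65 steps are computed alike, median move -0.7 kcal/mol; eight of ten are found in the span from -1.1 kcal/mol to -0.3 kcal/mol: this step lies under the lower end of that span. For a next step computed alike, put the ωB97M-V/def2-TZVP barrier at the M06-2X/def2-TZVP barrier plus the class's median, allowance 0.4 kcal/mol: the sum lay that near in eight of ten or more of the steps counted. Taken as it is, this step's barrier at M06-2X/def2-TZVP misses the one at ωB97M-V/def2-TZVP by 2.5 kcal/mol; the sum with the median is 29.7 kcal/mol, 1.8 kcal/mol the distance left: outside the allowance. None of the 65 steps counted is this step.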